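Step for my own file: `C[C@:6]1(F)[CH:5]=[CH:7][CH2:8]1>>C/[C:6](F)=[CH:5]\[CH:7]=[CH2:8]`. Groups at the reacting atoms first, straight off the drawing. C6 is a ring carbon with a methyl group and a fluorine on it, plus its two ring neighbours, C5 and C8, and it is the one stereocentre drawn. C5 carries one hydrogen and is joined to C7 by the ring's double bond. C7 also carries one hydrogen. C8 is a methylene carbon with two hydrogens, bonded to C7 on one side and to C6 on the other, and that closes the four-membered ring. The step drawn here, read from left to right, is an electrocyclic ring opening of a cyclobutene.

So the reactant is a cyclobutene with both substituents on one saturated ring carbon and none on the other. All four bonds that change lie in the ring, and the methyl group and the fluorine stay on C6. C6-C8, the single bond between the two saturated ring carbons, breaks. C6-C5 rises to a double bond. C7-C8 rises to a double bond. C5-C7 drops to a single bond. No bond forms between atoms that were unbonded in the reactant, and the four carbons stay linked as an open chain running C6, C5, C7, C8.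

The product is a conjugated diene with double bonds at C6-C5 and C7-C8. C6 now bears the fluorine and the methyl group on a doubly bonded carbon, so the stereocentre is gone, and C8 is a methylene end. As drawn, the methyl group is on the same side of the C6-C5 double bond as C7, with the fluorine opposite.

Electronic energies in the gas phase, barriers from the reactant at its lowest located minimum; both levels on geometries from B3LYP-D3(BJ)/def2-SVP. The barrier of this step: 35.1 kcal/mol at M06-2X/def2-TZVP; 35.3 kcal/mol at ωB97M-V/def2-TZVP; the move, +0.2 kcal/mol. Its class, 208 steps computed alike, has a median of +0.3 kcal/mol for that change, with eight of ten from 0.0 kcal/mol to +0.9 kcal/mol: this step lies inside that span. Between M06-2X/def2-TZVP and ωB97M-V/def2-TZVP the class's median move is small, +0.3 kcal/mol: on a next step of this class computed alike it is the allowance that counts: 0.6 kcal/mol around the barrier at M06-2X/def2-TZVP with the median added, as in eight of ten or more of these steps. Held against this step: the sum, 35.4 kcal/mol, lies 0.1 kcal/mol from the barrier at ωB97M-V/def2-TZVP, 35.3 kcal/mol: inside the allowance.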